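Let us start with what the forecaster had on the board. It saw the structures, the two bonds that change, the level and the medium, and it saw no length, no charge and no energy from the calculation. We write the step out as it saw it: `C[N:6](C)Cc1cccc(F)c1.C#C[CH2:4][Br:5]>>C#C[CH2:4][N+:6](C)(C)Cc1cccc(F)c1.[Br-:5]`. As drawn, from left to right, this step is a Menshutkin reaction (an amine with an alkyl halide). Partner A is `C[N:6](C)Cc1cccc(F)c1`, which bears N6, and partner B is `C#C[CH2:4][Br:5]`, which bears C4 and Br5.

Let us read the drawing slowly. N6 carries two methyl groups and a benzyl group, and the ring of that benzyl group has a fluorine in the meta position. C4 is a methylene carbon bonded to the alkyne on one side and to Br5 on the other. On the right of the arrow, N6 is bonded to four carbons and bears a positive charge, and Br5 stands alone as bromide, so N6-C4 forms and C4-Br5 breaks.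

Now we follow the forecaster's thinking. The forecaster reasoned that the meta fluorine would withdraw electron density only mildly. It reasoned that the nitrogen lone pair would remain a good nucleophile, slightly weaker than in a purely aliphatic amine. The forecaster expected the alkyne beside C4 to conjugate with the developing orbital at that carbon. That should lower the barrier relative to a plain primary alkyl bromide. The forecaster thought bromide a good leaving group, and it inferred a figure for the barrier from these points.

The forecaster pictured both partial bonds stretched at the transition state. It expected C4-Br5 to be extended from a normal single bond, and it expected N6-C4 to stay well short of its final value. The forecaster assumed substantial charge separation at that point. It also thought the new bond would still be long and the leaving group not yet gone, so it concluded that the transition state would be central.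

Now we turn to the calculation, and we begin with the overall shape of the path. The path runs in one stage. We take the bond that breaks next. The calculation opens with C4-Br5 measuring 2.02 Å at the reactant end of the path. Moving along the path we arrive at C4-Br5 measuring 2.42 Å at the transition state, and the forecast of 2.45 Å for C4-Br5 is 0.03 Å longer than the calculated value and counts as a hit. Now for the bond that forms. The optimised structure has N6-C4 measuring 2.34 Å, and the forecast of 2.15 Å for N6-C4 is 0.19 Å shorter than the calculated value. At the other end of the path stands N6-C4 measuring 1.52 Å at the product end of the path.

With the geometry on the board, we can ask how high the climb is. What follows is electronic energy at ωB97M-V/def2-TZVP on geometries from B3LYP-D3(BJ)/ma-def2-SVP (with p functions on hydrogen) in a conductor-like polarizable continuum model of acetonitrile wherever nothing else is named, with each barrier counted from the separated molecules; the geometries were optimised in that medium too. For this step the calculation arrives at a barrier in electronic energy above the separated molecules at ωB97M-V/def2-TZVP//B3LYP-D3(BJ)/ma-def2-SVP (with p functions on hydrogen) in a conductor-like polarizable continuum model of acetonitrile that comes to 10.3 kcal/mol. The blind forecast of 18.0 kcal/mol for the barrier in electronic energy above the separated molecules at ωB97M-V/def2-TZVP//B3LYP-D3(BJ)/ma-def2-SVP (with p functions on hydrogen) in a conductor-like polarizable continuum model of acetonitrile lies 7.7 kcal/mol over the calculated value. The step as a whole comes to a -22.7 kcal/mol reaction energy in electronic energy between the separate, relaxed molecules of the two sides at ωB97M-V/def2-TZVP//B3LYP-D3(BJ)/ma-def2-SVP (with p functions on hydrogen) in a conductor-like polarizable continuum model of acetonitrile.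

What does each partner spend in taking up its shape at the transition state? The electronic distortion energy of partner A at B3LYP-D3(BJ)/ma-def2-SVP (with p functions on hydrogen) in a conductor-like polarizable continuum model of acetonitrile, 0.3 kcal/mol, is smaller than that of partner B, 13.5 kcal/mol. Against that cost stands an electronic interaction energy of -12.0 kcal/mol between the two distorted partners at the transition state at B3LYP-D3(BJ)/ma-def2-SVP (with p functions on hydrogen) in a conductor-like polarizable continuum model of acetonitrile. The frontier orbitals of the two partners come next on the board. The gap from the HOMO of partner B to the LUMO of partner A at B3LYP-D3(BJ)/ma-def2-SVP (with p functions on hydrogen), 7.0 eV, is larger than the gap from the HOMO of partner A to the LUMO of partner B at B3LYP-D3(BJ)/ma-def2-SVP (with p functions on hydrogen), 4.4 eV.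

We still have the electrons and the bonds to look at. By bond order is meant the Wiberg bond order in the IAO basis, by charge the IAO charge, at B3LYP-D3(BJ)/ma-def2-SVP (with p functions on hydrogen). For the departing atom we set -0.14 e on Br5 at the reactant end of the path beside -0.53 e on Br5 at the transition state. For the attacking atom we set -0.23 e on N6 at the reactant end of the path beside -0.14 e on N6 at the transition state. The carbon between them has -0.25 e on C4 at the reactant end of the path beside -0.15 e on C4 at the transition state.

How far have the two bonds come? In the computed structure we find a bond order of 0.25 for N6-C4 and a bond order of 0.51 for C4-Br5. N6-C4 has made 25% of its change in bond order, and C4-Br5 has made 44% of its change in bond order. The two forming and breaking bonds have made 35% of their change in bond order on average, and beside this stands a synchronicity of 0.73 at the transition state. The blind forecast that the transition state would be central does not hold: this is an early transition state.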